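What is the barrier of the step `Br[C:1]#[N+:6][O-:7].C/[CH:4]=[CH:2]/c1cccc(Cl)c1>>C[C@@H:4]1[O:7][N:6]=[C:1](Br)[C@H:2]1c1cccc(Cl)c1`, and how far does its value depend on the way it is counted?

Two bonds have to be made: C1-C2 and O7-C4. Nothing has to break outright: C2-C4 drops to a single bond and C1-N6 drops to a double bond. In `[O-:7][N+:6]#[C:1]Br`, C1 carries the bromine and N6 carries O7; N6 bears a formal plus charge and O7 a formal minus charge. In `C/[CH:4]=[CH:2]/c1cccc(Cl)c1`, C2 carries the chlorophenyl ring and C4 the methyl group. As drawn, from left to right, this step is a 1,3-dipolar cycloaddition of a nitrile oxide to an alkene. The drawn product has a ring of five atoms, namely C1, C2, C4, O7 and N6, with the bromine still on C1 and no formal charges left.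

Several questions are open. How high is the saddle point above the separated molecules? How high is it above the complex of the two partners? How far do other levels on the same geometries move the number? What does a continuum around the molecules do to it?

The setting, unless another is named: electronic energy, ωB97M-V/def2-TZVP//B3LYP-D3(BJ)/def2-SVP, the gas phase, with a barrier measured from the separated molecules. The calculation finds a barrier of 8.8 kcal/mol in electronic energy above the separated molecules at ωB97M-V/def2-TZVP//B3LYP-D3(BJ)/def2-SVP in the gas phase.

The same saddle point can be counted a second way, which gives a barrier of 15.0 kcal/mol in electronic energy above the complex of the two partners at ωB97M-V/def2-TZVP//B3LYP-D3(BJ)/def2-SVP in the gas phase. The distance between the two zeros is also available at the level of the geometries. Counted from the complex of the two partners the barrier in electronic energy at B3LYP-D3(BJ)/def2-SVP in the gas phase is 8.0 kcal/mol higher than counted from the separated molecules. Keep basis-set superposition in mind: with a double-zeta basis, partners that sit close use each other's basis functions, so the complex and the saddle point both come out a few kcal/mol too low relative to the separated molecules.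

Now the level of theory: the geometries stay fixed, and only the energy evaluation changes. The barrier in electronic energy above the separated molecules in the gas phase, always with the saddle point and the minima on both sides as optimised at B3LYP-D3(BJ)/def2-SVP, comes to 4.3 kcal/mol at B3LYP-D3(BJ)/def2-SVP, 8.1 kcal/mol at M06-2X/6-31G(d), 5.2 kcal/mol at PBE0-D3(BJ)/def2-SVP, 8.8 kcal/mol at ωB97X-D/def2-SVP and 8.8 kcal/mol at ωB97M-V/def2-TZVP. Shift by shift, with B3LYP-D3(BJ)/def2-SVP as the reference, M06-2X/6-31G(d)//B3LYP-D3(BJ)/def2-SVP gives a barrier, counted from the separated molecules, that is 3.8 kcal/mol higher, in electronic energy in the gas phase. In the same way, with B3LYP-D3(BJ)/def2-SVP as the reference, PBE0-D3(BJ)/def2-SVP//B3LYP-D3(BJ)/def2-SVP moves the barrier, counted from the separated molecules, by no more than 0.9 kcal/mol, in electronic energy in the gas phase: the two values count as about the same. The third comparison is this one: with B3LYP-D3(BJ)/def2-SVP as the reference, ωB97X-D/def2-SVP//B3LYP-D3(BJ)/def2-SVP gives a barrier, counted from the separated molecules, that is 4.5 kcal/mol higher, in electronic energy in the gas phase.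

Solvent shifts come next, all on the same geometries' level. The barrier, counted from the separated molecules, rises by 1.9 kcal/mol on the way from the gas phase into a conductor-like polarizable continuum model of acetonitrile, at B3LYP-D3(BJ)/def2-SVP, in electronic energy. Changing the model, the barrier, counted from the separated molecules, rises by 1.3 kcal/mol on the way from the gas phase into the SMD (solvation model based on density) continuum model of acetonitrile, at B3LYP-D3(BJ)/def2-SVP, in electronic energy. Changing the solvent, the barrier, counted from the separated molecules, rises by 1.3 kcal/mol on the way from the gas phase into the SMD (solvation model based on density) continuum model of toluene, at B3LYP-D3(BJ)/def2-SVP, in electronic energy.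

Where does the step lead? The step shows a -41.3 kcal/mol reaction energy in electronic energy between the minima at the two ends of the path at B3LYP-D3(BJ)/def2-SVP in the gas phase. The same path has a -51.5 kcal/mol reaction energy in electronic energy between the minima at the two ends of the path at ωB97M-V/def2-TZVP//B3LYP-D3(BJ)/def2-SVP in the gas phase.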